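Here on the board stands the step: `CC[C:7](=[O:9])[C@@:6]([O-:4])([OH:8])[CH2:1]C>>CC[C@@:7]([O-:9])([C:6](=[O:4])[OH:8])[CH2:1]C`.

The forecaster pictured the reactant as the tetrahedral adduct of hydroxide on one carbonyl of a diketone. The step drawn here, read from left to right, is a 1,2-shift of a carbon group in the hydroxide adduct of an aliphatic 1,2-diketone, the migration step of the benzilic acid rearrangement.

Let us read the drawing slowly. C6 carries O4 as an alkoxide, O8 as a hydroxyl group, and an ethyl group through C1. Its neighbour C7 is a ketone carbon with O9 on it and a second ethyl group. In the product, C1 stands on C7, O9 is the alkoxide, and C6 with O4 and O8 is a carboxylic acid group. So C1-C7 forms and C6-C1 breaks. O4-C6 rises to a double bond, and C7-O9 drops to a single bond.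

What should move the ethyl group across? The forecaster argued that the lone pair on O4 would push it off C6. It reasoned that the electrophilic carbonyl carbon C7 would pull from the other side. The forecaster pictured a three-centre arrangement with C1 bridging C6 and C7 roughly symmetrically.

Then the height of the climb. The forecaster thought an alkyl group would migrate less readily than an aryl group, since it would have no pi system to stabilise the bridging position. It reasoned that the strong push from a full anionic oxygen would hold the barrier down.

Then the lengths. The forecaster expected the migrating carbon to stand at a like distance from both termini. It argued that the breaking C6-C1 should be stretched a little less than the forming C1-C7. The forecaster concluded that the transition state would be central, with C1 nearly equidistant from both partners.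

Now we open the calculation and take the saddle point itself. The structure we find there has a single imaginary frequency of 364i cm-1, and the path runs in one stage.

We start with the forming bond. The path ends with a C1-C7 distance of 1.57 Å at the product end of the path, and the saddle point carries a C1-C7 distance of 2.21 Å at the transition state. The forecast of 2.15 Å for C1-C7 was 0.06 Å too short, which counts as a hit.

Now we move to the bond that is breaking. The path opens with a C6-C1 distance of 1.55 Å at the reactant end of the path, and the optimised saddle structure has a C6-C1 distance of 2.09 Å at the transition state. The forecast of 2.05 Å for C6-C1 was 0.04 Å too short, which counts as a hit. Side by side on the board, C1-C7 at the transition state, 2.21 Å, is longer than C6-C1, 2.09 Å.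

How far has each bond come at that point? Let us fix our terms: by bond order is meant the Wiberg bond order in the IAO basis, by charge the IAO charge, at B3LYP-D3(BJ)/ma-def2-SVP (with p functions on hydrogen). We write down C1-C7 with a bond order of 0.30 at the transition state beside C6-C1 with a bond order of 0.38. C1-C7 has made 32% of its change in bond order, and C6-C1 has made 61% of its change in bond order. At the transition state, C1-C7 is less advanced than C6-C1. On average the two forming and breaking bonds stand at 46% of their change in bond order at the transition state. On the shape of the saddle point as a whole, the blind forecast that the transition state would be central holds: the saddle point is central.

The same structure carries a synchronicity of 0.69 at the transition state. Now the motion itself: of the stretching of the two forming and breaking bonds in the imaginary mode, C1-C7 makes up 31%, and of the stretching of the two forming and breaking bonds in the imaginary mode, C6-C1 makes up 69%.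

What about the oxygens around C6 and C7? At the saddle point we read O4-C6 with a bond order of 1.45 at the transition state, C7-O9 with a bond order of 1.49 and C6-O8 with a bond order of 0.96.

We come to the three carbons at the centre of the board. For the migrating carbon we read C1 with a charge of -0.26 e at the reactant end of the path, and then C1 with a charge of -0.34 e at the transition state. On the carbon it leaves we read C6 with a charge of 0.39 e at the reactant end of the path, and then C6 with a charge of 0.44 e at the transition state. The carbon it joins has C7 with a charge of 0.35 e at the reactant end of the path, and then C7 with a charge of 0.29 e at the transition state.

Now the energies, and for those we need one convention: unless something else is named, an energy here is a free energy (low modes after Grimme, 1 atm) at ωB97M-V/def2-TZVP on geometries from B3LYP-D3(BJ)/ma-def2-SVP (with p functions on hydrogen) in a conductor-like polarizable continuum model of water, and a barrier is counted from the minimum at the reactant end of the path; the geometries were optimised in that medium too. Across the whole step we write down a reaction energy in free energy (low modes after Grimme, 1 atm) between the minima at the two ends of the path at ωB97M-V/def2-TZVP//B3LYP-D3(BJ)/ma-def2-SVP (with p functions on hydrogen) in a conductor-like polarizable continuum model of water that comes to -5.5 kcal/mol. For the climb itself, the calculation gives a barrier of 21.4 kcal/mol in free energy (low modes after Grimme, 1 atm) above the minimum at the reactant end of the path at ωB97M-V/def2-TZVP//B3LYP-D3(BJ)/ma-def2-SVP (with p functions on hydrogen) in a conductor-like polarizable continuum model of water. The blind forecast of 14.0 kcal/mol for the barrier in free energy (low modes after Grimme, 1 atm) above the minimum at the reactant end of the path at ωB97M-V/def2-TZVP//B3LYP-D3(BJ)/ma-def2-SVP (with p functions on hydrogen) in a conductor-like polarizable continuum model of water was 7.4 kcal/mol too low.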